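`[H]/N=[C:9]1\[C:7](=C)[C:5](=O)[NH:8]1`

Student: How far does the barrier of this ring opening differ from one level of theory to the next?

Tutor: Begin with the bonds. C9-C7 breaks and N8-C5 breaks; these are the two ring bonds that lie opposite each other in `[H]/N=[C:9]1\[C:7](=C)[C:5](=O)[NH:8]1`. The ring as drawn has four members: C9, C7, C5 and N8. C9 carries an imine nitrogen outside the ring, C7 a methylene group, C5 an oxygen atom. When the two bonds are gone, the molecule has come apart. One fragment keeps C7 and C5 and is `C=[C:7]=[C:5]=O`; there C5-C7 rises to a double bond. The other fragment keeps C9 and N8 and is `N=[C:9]=[NH:8]`; there N8-C9 rises to a double bond. At the saddle point the reacting atoms form a ring of four atoms.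

The saddle point and the minima on both sides of it were optimised at B3LYP-D3(BJ)/def2-SVP. Every other level is a single point on those geometries. Two questions are open. How high is the barrier at the level of the geometries? What does each other level do to it?

A convention comes before any energy: barriers are counted from the minimum at the reactant end of the path; unless something else is named they are given in electronic energy, in the gas phase, at B3LYP-D3(BJ)/def2-SVP.

Take the levels one after another, starting with the dispersion term, which is all that separates the first two names. Here at B3LYP-D3(BJ)/def2-SVP, in electronic energy, the D3(BJ) dispersion term moves the barrier, counted from the minimum at the reactant end of the path, by 0.2 kcal/mol, which counts as about the same.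

Next come the two levels that carry the triple-zeta basis set in their names. For the one, going from B3LYP-D3(BJ)/def2-SVP to M06-2X/def2-TZVP//B3LYP-D3(BJ)/def2-SVP, in electronic energy in the gas phase, raises the barrier, counted from the minimum at the reactant end of the path, by 2.2 kcal/mol. For the other, going from B3LYP-D3(BJ)/def2-SVP to ωB97M-V/def2-TZVP//B3LYP-D3(BJ)/def2-SVP, in electronic energy in the gas phase, raises the barrier, counted from the minimum at the reactant end of the path, by 3.4 kcal/mol.

Now the barriers themselves, in the same order of levels. For this fragmentation, the barrier in electronic energy above the minimum at the reactant end of the path in the gas phase, always with the saddle point and the minima on both sides as optimised at B3LYP-D3(BJ)/def2-SVP, comes to 68.8 kcal/mol at B3LYP-D3(BJ)/def2-SVP, 68.6 kcal/mol at B3LYP/def2-SVP, 71.0 kcal/mol at M06-2X/def2-TZVP and 72.3 kcal/mol at ωB97M-V/def2-TZVP.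

The reaction energies get a paragraph of their own, again level by level. Between the ring and the pair of fragments the calculation finds a reaction energy in electronic energy between the minima at the two ends of the path at B3LYP-D3(BJ)/def2-SVP in the gas phase that comes to 45.6 kcal/mol. With the dispersion term left out there is a reaction energy in electronic energy between the minima at the two ends of the path at B3LYP/def2-SVP//B3LYP-D3(BJ)/def2-SVP in the gas phase that comes to 43.9 kcal/mol. The third level in the row has a reaction energy in electronic energy between the minima at the two ends of the path at M06-2X/def2-TZVP//B3LYP-D3(BJ)/def2-SVP in the gas phase that comes to 44.6 kcal/mol. The row closes with a reaction energy in electronic energy between the minima at the two ends of the path at ωB97M-V/def2-TZVP//B3LYP-D3(BJ)/def2-SVP in the gas phase that comes to 46.9 kcal/mol.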